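`F[C:7]F.C[C:3](C(F)(F)F)=[CH2:4]>>C[C@@:3]1(C(F)(F)F)[C:7](F)(F)[CH2:4]1`

`F[C:7]F.C[C:3](Cl)=[CH2:4]>>C[C@@:3]1(Cl)[C:7](F)(F)[CH2:4]1`

Read from left to right, both reactions drawn here are of one class: each is an addition of a singlet carbene to an alkene (cyclopropanation).

One group is swapped between these two drawings: on C3, the trifluoromethyl member has a trifluoromethyl group where the chloro member has a chlorine atom. Everything else on the page is the same. The carbene is `F[C:7]F`, difluorocarbene, the same reagent in both reactions: C7 carries two fluorines and has only those two bonds. The alkene of the trifluoromethyl member is `C[C:3](C(F)(F)F)=[CH2:4]`, that of the chloro member `C[C:3](Cl)=[CH2:4]`. In each, C3 and C4 are joined by the double bond, C4 is a plain methylene end, and C3 also carries a methyl group. Both reactions make the same changes: C7-C4 forms, C7-C3 forms, and C3-C4 drops to a single bond. No single bond breaks. The swapped group stands directly on C3, an atom of the double bond that takes one of the new bonds. The products are gem-difluorocyclopropanes, three-membered rings of C3, C4 and C7 with both fluorines on C7: `C[C@@:3]1(C(F)(F)F)[C:7](F)(F)[CH2:4]1` for the trifluoromethyl member and `C[C@@:3]1(Cl)[C:7](F)(F)[CH2:4]1` for the chloro member. C3 ends up carrying the methyl group and the swapped group.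

A barrier means, for both members, the height above the separated molecules; electronic energy and the gas phase apply to every barrier here; the geometries come from B3LYP-D3(BJ)/def2-SVP for both levels; no lower barrier is named where the two lie within 1.0 kcal/mol.

At M06-2X/def2-TZVP the barrier is 8.2 kcal/mol for the trifluoromethyl member and 5.4 kcal/mol for the chloro member, a gap of 2.8 kcal/mol with the chloro member as the lower.

The barriers at ωB97M-V/def2-TZVP are 10.5 kcal/mol for the trifluoromethyl member and 7.8 kcal/mol for the chloro member; the chloro member's is the lower by 2.7 kcal/mol.

The barriers move by +2.3 kcal/mol for the trifluoromethyl member and by +2.4 kcal/mol for the chloro member between M06-2X/def2-TZVP and ωB97M-V/def2-TZVP; the gap between the two, counted as the chloro member's barrier less the trifluoromethyl member's, changes from -2.8 kcal/mol to -2.7 kcal/mol, by 0.1 kcal/mol.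

Over 104 counted pairs, made of 75 reactions of this class, a single barrier moves by a median of 2.3 kcal/mol, the gap of a pair by a median of 0.1 kcal/mol, signs left aside; eight of ten gaps stay within 0.2 kcal/mol; counted over the 74 pairs whose gap is called at M06-2X/def2-TZVP: the same order at ωB97M-V/def2-TZVP in 69, the other order in none, too close to call in 5; the count takes in this pair too.

If a further pair of this class is in question, take the gap at M06-2X/def2-TZVP as the estimate of the gap at ωB97M-V/def2-TZVP, usually to within 0.2 kcal/mol; the barriers themselves move at least twice as far: 2.3 kcal/mol in the median against 0.1 kcal/mol; these numbers are on the change of level alone, not on how true either level is.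

Here the gap moves by 0.1 kcal/mol, which is within the allowance of 0.2 kcal/mol; the pair's order holds: the chloro member has the lower barrier at M06-2X/def2-TZVP and at ωB97M-V/def2-TZVP.

How often such an estimate holds was counted on some computed cases of the class; for further cases it may hold less often.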